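`CC[C@H:5]([CH2:4]C(F)(F)F)[O:2][C:9](SC)=[S:7]`

Start with the drawing. C5 carries an ethyl group and O2, and C4 next to it carries H4 and the trifluoromethyl group. O2 leads on to C9, which holds a methylthio group and a double bond to S7. Here is the whole step: `CC[C@H:5]([CH2:4]C(F)(F)F)[O:2][C:9](SC)=[S:7]>>CC/[CH:5]=[CH:4]/C(F)(F)F.CS[C:9](=[O:2])[SH:7]`.

As drawn, from left to right, this step is a Chugaev elimination.

H4-S7 forms, H4-C4 breaks and C5-O2 breaks. C4-C5 rises to a double bond, O2-C9 rises to a double bond and C9-S7 drops to a single bond. At the transition state the reacting atoms form a ring of six atoms.

The forecaster reasoned that the step would have to stretch a strong carbon-oxygen bond and a carbon-hydrogen bond at once. It thought the trifluoromethyl group on C4 should make H4 more acidic and help its transfer to sulfur. It expected the same group to work against any positive character developing nearby. The forecaster concluded that these two effects would roughly cancel. For the overall energy, the forecaster reasoned that the new carbon-carbon pi bond and sulfur-hydrogen bond would pay for the broken bonds with help above all from a carbonyl stronger than the thiocarbonyl. It expected a step slightly downhill.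

Now the height of the climb. The level is ωB97M-V/def2-TZVP//B3LYP-D3(BJ)/def2-SVP in the gas phase, the energies are given in electronic energy and a barrier is counted from the reactant at its lowest located minimum, unless something else is named. The calculation finds a barrier that comes to 42.0 kcal/mol in electronic energy above the reactant at its lowest located minimum at ωB97M-V/def2-TZVP//B3LYP-D3(BJ)/def2-SVP in the gas phase.

The blind forecast of 37.0 kcal/mol for the barrier in electronic energy above the reactant at its lowest located minimum at ωB97M-V/def2-TZVP//B3LYP-D3(BJ)/def2-SVP in the gas phase lies 5.0 kcal/mol under the calculated value.

Next in line comes zero-point energy, which brings a barrier that comes to 36.9 kcal/mol in electronic energy with zero-point energy above the reactant at its lowest located minimum at ωB97M-V/def2-TZVP//B3LYP-D3(BJ)/def2-SVP in the gas phase. In enthalpy the step shows a barrier that comes to 37.1 kcal/mol in enthalpy above the reactant at its lowest located minimum at ωB97M-V/def2-TZVP//B3LYP-D3(BJ)/def2-SVP in the gas phase.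

The free energy of activation is the difference in free energy between the transition state and the reactant, the quantity that fixes a rate constant. The harmonic treatment gives a barrier that comes to 36.3 kcal/mol in free energy (harmonic, 1 atm) above the reactant at its lowest located minimum at ωB97M-V/def2-TZVP//B3LYP-D3(BJ)/def2-SVP in the gas phase. The treatment of low modes then gives a barrier that comes to 36.6 kcal/mol in free energy (low modes after Grimme, 1 atm) above the reactant at its lowest located minimum at ωB97M-V/def2-TZVP//B3LYP-D3(BJ)/def2-SVP in the gas phase. The change of standard state brings a barrier that comes to 36.3 kcal/mol in free energy (harmonic, 1 M) above the reactant at its lowest located minimum at ωB97M-V/def2-TZVP//B3LYP-D3(BJ)/def2-SVP in the gas phase. With the low modes treated, the same change brings a barrier that comes to 36.6 kcal/mol in free energy (low modes after Grimme, 1 M) above the reactant at its lowest located minimum at ωB97M-V/def2-TZVP//B3LYP-D3(BJ)/def2-SVP in the gas phase.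

Now where the step leads. The path closes with a 9.4 kcal/mol reaction energy in electronic energy between the minima at the two ends of the path at ωB97M-V/def2-TZVP//B3LYP-D3(BJ)/def2-SVP in the gas phase. Its two ends show a 10.4 kcal/mol reaction energy in electronic energy between the minima at the two ends of the path at B3LYP-D3(BJ)/def2-SVP in the gas phase. The two sides have a 14.3 kcal/mol reaction energy in electronic energy between the separate, relaxed molecules of the two sides at ωB97M-V/def2-TZVP//B3LYP-D3(BJ)/def2-SVP in the gas phase.

The blind forecast of -3.0 kcal/mol for the reaction energy in electronic energy between the separate, relaxed molecules of the two sides at ωB97M-V/def2-TZVP//B3LYP-D3(BJ)/def2-SVP in the gas phase lies 17.3 kcal/mol under the calculated value.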